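Notes for later, on this one step. Start at the reactant end of the path, where every bond is still as drawn on the left: `N#CC/[CH:7]=[S+:8]/[O-:9].COC(=O)C[C:4]#[CH:6]>>COC(=O)C[C:4]1=[CH:6][C@@H:7](CC#N)[S:8][O:9]1`. The step drawn here, read from left to right, is a 1,3-dipolar cycloaddition of a sulfine (a thiocarbonyl oxide) to an alkyne. This sulfine has two forms, and this step starts from the one with the larger group on carbon across from the oxygen; its barrier and reaction energy count from that form alone.

Read the left side atom by atom. In the sulfine, C7 carries one hydrogen and a methylene that leads to the cyano group. C7 is double-bonded to S8, S8 has the formal plus charge, and O9, bonded to S8, has the formal minus charge. In the alkyne, C6 is the terminal carbon with its hydrogen and C4 is the inner carbon. A methylene links C4 to the ester group, a methyl ester. C6-C4 is drawn triple. The cyano and ester groups are drawn the same on both sides.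

Then the right side. The drawn product holds a five-membered ring and no formal charges. Going round that ring by the labels: C4, C6, C7, S8, O9, and back to C4. Two bonds form: C7-C6 and O9-C4. C7-S8 drops to a single bond. C6-C4 is drawn double on this side. C7 is now a stereocentre, bonded to C6, S8, its hydrogen and the methylene of the cyano arm.

Now the numbers. For the record, what follows is electronic energy at B3LYP-D3(BJ)/def2-SVP in the gas phase, with each barrier counted from the complex of the two partners, wherever nothing else is named. Bond orders are Wiberg bond orders in the IAO basis. Along the path the bonds change in one stage.

How far apart are C7 and C6, and O9 and C4, at a point on the climb? The point at 25% of the stretch of the path in which the bonds change has an electronic energy at B3LYP-D3(BJ)/def2-SVP in the gas phase of 17.4 kcal/mol above the complex of the two partners, with 2.29 Å for C7-C6 (bond order 0.23), 2.38 Å for O9-C4 (0.15).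

Where does the transition state lie? The transition state is reached at 35% of the stretch of the path in which the bonds change.

How high is it? The calculation finds a barrier that comes to 19.0 kcal/mol above the complex of the two partners, in electronic energy at B3LYP-D3(BJ)/def2-SVP in the gas phase. Beside it stands a barrier that comes to 26.1 kcal/mol above the complex of the two partners, in electronic energy at ωB97M-V/def2-TZVP//B3LYP-D3(BJ)/def2-SVP in the gas phase.

How far have the two forming bonds come at that saddle point, taken as a pair? The two forming bonds have made 30% of their change in bond order at the transition state, on average: by that measure (under 40% early, over 60% late) it is early; where it lies on the way, in per cent of the stretch, is another measure.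

Then C7-C6 and O9-C4 again, on the far side of the transition state. The point at 74% of the stretch of the path in which the bonds change has an electronic energy at B3LYP-D3(BJ)/def2-SVP in the gas phase of 12.1 kcal/mol below the complex of the two partners, with 1.66 Å for C7-C6 (bond order 0.92), 1.82 Å for O9-C4 (0.73).

The path goes on beyond the point at 74% of that stretch: the energy there is still 47.2 kcal/mol above the minimum at the product end of the path. The step as a whole has a -59.3 kcal/mol reaction energy between the minima at the two ends of the path, in electronic energy at B3LYP-D3(BJ)/def2-SVP in the gas phase. Oxidised sulfur needs a larger basis than def2-SVP. This step's reaction energy is better taken from ωB97M-V/def2-TZVP, which on the same geometries gives -50.7 kcal/mol.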